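`C/[CH:5]=[CH:7]/[CH:4]=[CH:1]/C#N.C[CH:9]=[O:2]>>C[C@@H:5]1[CH:7]=[CH:4][C@H:1](C#N)[C@@H:9](C)[O:2]1`

`C/[CH:5]=[CH:7]/[CH:4]=[CH:1]/C#N.FC(F)(F)[CH:9]=[O:2]>>C[C@H:5]1[CH:7]=[CH:4][C@@H:1](C#N)[C@H:9](C(F)(F)F)[O:2]1`

One class holds both reactions shown: taken from left to right as drawn, either one is a hetero-Diels-Alder reaction of a diene with a heterodienophile.

The methyl member and the trifluoromethyl member differ at one place, the group on C9: a methyl group in the methyl member, a trifluoromethyl group in the trifluoromethyl member. In both, the left-hand side holds two separate molecules. One is the same open chain in each case, with double bonds C1-C4 and C7-C5 joined through C4-C7, a cyano group on C1 and a methyl group on C5. The other is an aldehyde, with C9 double-bonded to O2. The right-hand side holds one molecule, a ring of six atoms: O2, C5, C7, C4, C1 and C9. Two bonds are new on that side, C1-C9 and C5-O2, and these close the ring. C4-C7 rises to a double bond. C1-C4 drops to a single bond. C7-C5 drops to a single bond. C9-O2 drops to a single bond. The changed group sits directly on C9 on both sides, an atom whose bonds change. On the left-hand side C9 is the aldehyde carbon; on the right-hand side it is the ring carbon between C1 and O2.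

At neither level is a structure relaxed again: reactants and products stand as optimised at B3LYP-D3(BJ)/def2-SVP; reaction energies are ranked with their signs, the more negative being the lower, and not ranked at 1.0 kcal/mol or less apart; the reaction energies compared are electronic ones, for the gas phase; both reaction energies are defined alike: the difference between the separate, relaxed molecules of the two sides, with the left-hand side subtracted.

For the reaction energy at M06-2X/def2-TZVP the calculation returns -23.9 kcal/mol for the methyl member and -29.3 kcal/mol for the trifluoromethyl member, so that the trifluoromethyl member lies 5.4 kcal/mol lower.

Taken at ωB97M-V/def2-TZVP, the reaction energy is -24.2 kcal/mol in the methyl member's case and -29.6 kcal/mol in the trifluoromethyl member's: a difference of 5.4 kcal/mol, and the trifluoromethyl member lies lower.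

The difference, the trifluoromethyl member's reaction energy less the methyl member's, is what a formal exchange would cost or give: the trifluoromethyl member's reaction forwards together with the methyl member's backwards.

From M06-2X/def2-TZVP to ωB97M-V/def2-TZVP, -0.3 kcal/mol is the shift of the methyl member's reaction energy and -0.3 kcal/mol that of the trifluoromethyl member's: the difference stays at -5.4 kcal/mol, the same to the tenth.

In this class, where 527 pairs of 530 reactions are counted, the median sizes are 0.7 kcal/mol for the shift of a reaction energy and 0.2 kcal/mol for the change of a difference; in eight pairs out of ten the change stays at 0.5 kcal/mol or less; for the 373 pairs that can be ranked at M06-2X/def2-TZVP, the ranking at ωB97M-V/def2-TZVP is the same in 354, reversed in none and too close to call in 19; this pair was itself counted.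

For one more pair from the class, no correction is applied: the difference at M06-2X/def2-TZVP is taken over at ωB97M-V/def2-TZVP, and eight times out of ten that misses by 0.5 kcal/mol or less; the lower member stays the lower in 354 of 373 pairs that can be ranked; for a single reaction energy the median shift is 0.7 kcal/mol, two times the difference's 0.2 kcal/mol or more; the counts compare one setting with the other and give no verdict on either level.

In this pair the difference is the same to the tenth at both settings, within the rule's 0.5 kcal/mol; and the trifluoromethyl member keeps the lower reaction energy from M06-2X/def2-TZVP to ωB97M-V/def2-TZVP.

How often such an estimate holds was counted on some computed cases of the class; for further cases it may hold less often.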